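`COC(=O)C[S@:9](=[O:4])[S:2][CH:6](C)C`

Five atoms make up the ring in which the bonds change: H6, C6, S2, S9 and O4. The reaction as drawn is `COC(=O)C[S@:9](=[O:4])[S:2][CH:6](C)C>>COC(=O)C[S:9][OH:4].C[C:6](C)=[S:2]`. S9 carries O4 as a double-bonded oxygen and also a methylene group that leads on to the ester group; S2 joins S9 to C6, and C6 bears two methyl groups and H6.

The step drawn here, read from left to right, is a syn elimination of a thiosulfinate over five centres, giving a thiocarbonyl compound and a sulfenic acid.

Reading the two sides against each other, H6 leaves C6 for O4: the H6-O4 bond forms and the H6-C6 bond breaks. The S2-S9 bond breaks as well, and this parts the molecule in two. In the same step C6-S2 rises to a double bond and S9-O4 drops to a single bond. On one side stands `COC(=O)C[S:9][OH:4]`, with the former H6 now on O4, and on the other `CC(C)=S`.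

How high is the saddle point through which all this passes? Unless the sentence names something else, read every energy as electronic energy at ωB97M-V/def2-TZVP on geometries from B3LYP-D3(BJ)/def2-SVP in the gas phase and every barrier as measured from the reactant at its lowest located minimum. The calculation gives the step a 29.2 kcal/mol barrier above the reactant at its lowest located minimum, in electronic energy at ωB97M-V/def2-TZVP//B3LYP-D3(BJ)/def2-SVP in the gas phase.

Is that the one barrier of the step, or do other kinds of energy give other figures? Counting the zero-point energy, the step has a 25.5 kcal/mol barrier above the reactant at its lowest located minimum, in electronic energy with zero-point energy at ωB97M-V/def2-TZVP//B3LYP-D3(BJ)/def2-SVP in the gas phase. The enthalpy comes next, with a 25.3 kcal/mol barrier above the reactant at its lowest located minimum, in enthalpy at ωB97M-V/def2-TZVP//B3LYP-D3(BJ)/def2-SVP in the gas phase.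

What, then, of the free energy of activation? It is the difference between the saddle point and the reactant it is counted from, each taken at the same temperature and standard state. The harmonic treatment of the vibrations gives a 26.1 kcal/mol barrier above the reactant at its lowest located minimum, in free energy (harmonic, 1 atm) at ωB97M-V/def2-TZVP//B3LYP-D3(BJ)/def2-SVP in the gas phase.

What do the low modes contribute? Treated after Grimme, they leave the step with a 25.7 kcal/mol barrier above the reactant at its lowest located minimum, in free energy (low modes after Grimme, 1 atm) at ωB97M-V/def2-TZVP//B3LYP-D3(BJ)/def2-SVP in the gas phase.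

Does the standard state matter? The harmonic treatment, taken at the other standard state, comes to a 26.1 kcal/mol barrier above the reactant at its lowest located minimum, in free energy (harmonic, 1 M) at ωB97M-V/def2-TZVP//B3LYP-D3(BJ)/def2-SVP in the gas phase. With the low modes treated after Grimme, the same move leads to a 25.7 kcal/mol barrier above the reactant at its lowest located minimum, in free energy (low modes after Grimme, 1 M) at ωB97M-V/def2-TZVP//B3LYP-D3(BJ)/def2-SVP in the gas phase.

And if the geometries stay as they are and only the method behind the energy is exchanged, what does each level give? Keeping the structures of the saddle point and of the minima on both sides as B3LYP-D3(BJ)/def2-SVP gave them, the barrier in electronic energy above the reactant at its lowest located minimum in the gas phase is 16.9 kcal/mol at B3LYP-D3(BJ)/def2-SVP, 20.6 kcal/mol at B3LYP/6-31G(d), 25.5 kcal/mol at PBE0-D3(BJ)/def2-TZVP, 20.3 kcal/mol at ωB97X-D/def2-SVP and 29.2 kcal/mol at ωB97M-V/def2-TZVP.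

How far does each stand from the level that produced the geometries? In the first comparison, going from B3LYP-D3(BJ)/def2-SVP to B3LYP/6-31G(d)//B3LYP-D3(BJ)/def2-SVP, in electronic energy in the gas phase, raises the barrier, counted from the reactant at its lowest located minimum, by 3.7 kcal/mol. For the next pair, going from B3LYP-D3(BJ)/def2-SVP to PBE0-D3(BJ)/def2-TZVP//B3LYP-D3(BJ)/def2-SVP, in electronic energy in the gas phase, raises the barrier, counted from the reactant at its lowest located minimum, by 8.6 kcal/mol. For the last pair, going from B3LYP-D3(BJ)/def2-SVP to ωB97X-D/def2-SVP//B3LYP-D3(BJ)/def2-SVP, in electronic energy in the gas phase, raises the barrier, counted from the reactant at its lowest located minimum, by 3.4 kcal/mol.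

Where does the step lead? The path has a reaction energy that comes to -3.0 kcal/mol between the minima at the two ends of the path, in electronic energy at B3LYP-D3(BJ)/def2-SVP in the gas phase. It also has a reaction energy that comes to 5.2 kcal/mol between the minima at the two ends of the path, in electronic energy at ωB97M-V/def2-TZVP//B3LYP-D3(BJ)/def2-SVP in the gas phase.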